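The forecaster reasoned from `Fc1ccc(/[CH:1]=[S+:2]/[O-:3])cc1.C[C:6]#[C:9]Br>>C[C:6]1=[C:9](Br)[O:3][S:2][C@H:1]1c1ccc(F)cc1` that the carbon end of the sulfine should strike first. The step drawn here, read from left to right, is a 1,3-dipolar cycloaddition of a sulfine (a thiocarbonyl oxide) to an alkyne. To fix the names, partner A is `[O-:3]/[S+:2]=[CH:1]/c1ccc(F)cc1`, which bears C1, S2 and O3, and partner B is `C[C:6]#[C:9]Br`, which bears C6 and C9. In partner A, C1 carries the fluorophenyl ring and is double-bonded to S2, and S2 carries O3. S2 bears a formal positive charge and O3 a formal negative one. In partner B, C6 carries the methyl group and C9 carries the bromine, with a triple bond between the two carbons. The drawn product is a ring of five atoms: C1, S2, O3, C9 and C6. Two bonds form, C1-C6 and O3-C9. Meanwhile C1-S2 drops to a single bond, and C6-C9 goes from triple to double as drawn.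

The forecaster thought, probably mistakenly, that conjugation with the fluorophenyl ring would make C1 the more nucleophilic end of partner A; in a sulfine that end is usually the oxygen. From that premise it reasoned that O3 would be the weaker nucleophile. It argued that the bromine would make C9 reluctant to form its bond first. It expected C1-C6 to run considerably ahead of O3-C9 at the transition state. It expected the C1-C6 distance to be the shorter of the two and O3-C9 to be noticeably longer.

For the height of the climb, the forecaster reasoned that an alkyne would be a poorer partner than an alkene because its linear geometry would have to bend. It thought the triple bond would also be less polarizable. It expected only moderate polarization from the bromine and the methyl group. It judged the sulfine to be a modest dipole. The forecaster concluded that these points should decide the height of the barrier. It reasoned that the two new bonds would be only partly formed and the triple bond only partly bent. It expected the transition state to sit midway along the path.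

In the calculation, the path runs in one stage. Now the frontier orbitals of the two partners. Partner B brings the HOMO of partner B at -6.9 eV at B3LYP-D3(BJ)/def2-SVP, and partner A brings the LUMO of partner A at -2.7 eV at B3LYP-D3(BJ)/def2-SVP. The gap from the HOMO of partner A to the LUMO of partner B at B3LYP-D3(BJ)/def2-SVP, 6.6 eV, is larger than the gap from the HOMO of partner B to the LUMO of partner A at B3LYP-D3(BJ)/def2-SVP, 4.2 eV.

Next come the energies, and with them the terms in which they are given. Energies are given in electronic energy at ωB97M-V/def2-TZVP//B3LYP-D3(BJ)/def2-SVP in the gas phase, unless something else is named, and a barrier is counted from the separated molecules. What does it cost to bend the two partners, and what do they win back from each other? The 9.0 kcal/mol of electronic energy to distort partner A, the 12.9 kcal/mol of electronic energy to distort partner B and the electronic interaction energy of -10.3 kcal/mol between them add up to the barrier of 11.6 kcal/mol in electronic energy above the separated molecules at B3LYP-D3(BJ)/def2-SVP in the gas phase. The final figure for the climb is a barrier of 20.8 kcal/mol in electronic energy above the separated molecules at ωB97M-V/def2-TZVP//B3LYP-D3(BJ)/def2-SVP in the gas phase. The blind forecast of 22.0 kcal/mol for the barrier in electronic energy above the separated molecules at ωB97M-V/def2-TZVP//B3LYP-D3(BJ)/def2-SVP in the gas phase came out 1.2 kcal/mol too high, which counts as a hit. The whole step comes with a reaction energy of -55.1 kcal/mol in electronic energy between the separate, relaxed molecules of the two sides at ωB97M-V/def2-TZVP//B3LYP-D3(BJ)/def2-SVP in the gas phase.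

Now the geometry of the saddle point. The optimised structure has a C1-C6 distance of 2.31 Å at the transition state. The forecast of 2.15 Å for C1-C6 came out 0.16 Å too short. The carbon-oxygen contact comes in with an O3-C9 distance of 2.13 Å. The forecast of 2.45 Å for O3-C9 came out 0.32 Å too long. For scale, the finished ring has a C1-C6 distance of 1.52 Å at the product end of the path and an O3-C9 distance of 1.35 Å.

That leaves the state of the bonds along the path. Here by bond order is meant the Wiberg bond order in the IAO basis, by charge the IAO charge, at B3LYP-D3(BJ)/def2-SVP. The two new bonds show a bond order of 0.29 for C1-C6 at the transition state and a bond order of 0.29 for O3-C9. The bonds already present in the partners stand at a bond order of 1.30 for C1-S2, a bond order of 2.41 for C6-C9 and a bond order of 1.15 for O3-S2. C1-C6 stands at 29% of its change in bond order, and O3-C9 stands at 27% of its change in bond order. The two bonds are more nearly in step than in the forecast, which put C1-C6 considerably ahead. On average the two forming bonds stand at 28% of their change in bond order. The blind forecast that the transition state would be central does not hold: the transition state is early.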